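`C/[CH:8]=[CH:7]\O.C[C:5](=O)[C:1](N)=O`

We begin with a ring of four atoms, C1, C5, C8 and C7: all the bond changes in `C/[CH:8]=[CH:7]\O.C[C:5](=O)[C:1](N)=O>>C[C:5](=O)[C@H:8](C)[C@H:7](O)[C:1](N)=O` happen around it. Let us walk round it on the board: C1 to C5, C5 to C8, C8 to C7, C7 to C1. All four sides are bonds that change, each in its own way.

The left-hand structures show what each atom brings. In `C/[CH:8]=[CH:7]\O` there is a three-carbon chain with one double bond: C7 carries the hydroxyl group, C8 carries the methyl group, and C7-C8 is that double bond. In `C[C:5](=O)[C:1](N)=O` two carbonyl carbons are bonded to each other: C5 carries a methyl group, C1 carries the amino group, and C1-C5 joins them.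

Now the right-hand side, `C[C:5](=O)[C@H:8](C)[C@H:7](O)[C:1](N)=O`. It is an open chain with no ring in it. C5 keeps its methyl group and its oxygen, C1 keeps its oxygen and its amino group, and the hydroxyl group and the methyl group stay on C7 and C8. So C1-C5 breaks, C1-C7 forms, C5-C8 forms, and C7-C8 drops to a single bond. The two carbons of the double bond have gone in between C1 and C5.

What stays open is how this goes. How high is the pass that leads across? Where along the path does the transition state lie? Which of the bonds around the ring has come furthest there? And do the bonds change together or one after the other?

What follows is electronic energy at B3LYP-D3(BJ)/def2-SVP in the gas phase wherever nothing else is named, with each barrier counted from the complex of the two partners. Bond orders are Wiberg bond orders in the IAO basis.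

We now walk the path from the reactant end and keep three bonds in view: C1-C7, C5-C8 and C1-C5. We read off their lengths and bond orders at one stop on the climb. 25% into the stretch of the path in which the bonds change, the electronic energy at B3LYP-D3(BJ)/def2-SVP in the gas phase stands at 39.8 kcal/mol above the complex of the two partners; C1-C7 is 2.56 Å long (bond order 0.01), C5-C8 is 1.98 Å long (0.33), C1-C5 is 1.57 Å long (0.85).

Now we move our eyes up to the top of the pass and ask where it lies. The transition state comes at 56% of the stretch of the path in which the bonds change, and judged by how far the bond changes have come, the transition state is central. How high does the pass stand? The climb comes out as a barrier of 60.7 kcal/mol in electronic energy above the complex of the two partners at B3LYP-D3(BJ)/def2-SVP in the gas phase. Beside it stands a barrier of 58.9 kcal/mol in electronic energy above the complex of the two partners at ωB97M-V/def2-TZVP//B3LYP-D3(BJ)/def2-SVP in the gas phase.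

Which bond around the ring has come furthest at this saddle? At the transition state, C5-C8 is further along than C1-C5, and C5-C8 is further along than C1-C7 at the transition state.

Now the sequence over the whole path: do the bonds change together or one after the other? Along the path the bonds change in one stage. Along the path C5-C8 changes before C1-C5, and along the path C1-C7 lags behind C5-C8.

Beyond the pass we look once more at the same three bonds around the ring, at a stop on the far side. 98% into the stretch of the path in which the bonds change, the electronic energy at B3LYP-D3(BJ)/def2-SVP in the gas phase stands at 17.0 kcal/mol above the complex of the two partners; C1-C7 is 1.76 Å long (bond order 0.81), C5-C8 is 1.52 Å long (0.95), C1-C5 is 2.38 Å long (0.03). The point at 98% of that stretch is not the path's end: its energy stands 32.9 kcal/mol above the minimum at the product end of the path. For the whole path the calculation has a -15.9 kcal/mol reaction energy in electronic energy between the minima at the two ends of the path at B3LYP-D3(BJ)/def2-SVP in the gas phase.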